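Let us put the two structures on the board and read them as drawn. The reactant is `C[n:6]1cc[c:3](N)[cH:4][c:9]1=[O:1]`, a six-membered ring. N6 carries a methyl group and is bonded to the carbonyl carbon C9, which bears O1. C9 is joined to C4, a ring carbon with one hydrogen, and C4 is joined to C3, which bears the amino group. The product is `C[N:6]1C=C[C:3]1(N)[CH:4]=[C:9]=[O:1]`. Here N6 sits in a four-membered ring, C3 holds the amino group and N6 alike, and the chain from C4 through C9 to O1 hangs outside that ring.

What has to happen? N6-C3 forms and N6-C9 breaks. The four atoms N6, C9, C4 and C3 make up the ring of reacting atoms at the transition state.

Now, what would one say from the structures alone? The forecaster reasoned that N6 would be a poor partner for C3, because the amino group was thought, probably mistakenly, to load C3 with electron density (such a donor enriches the neighbouring carbon C4 instead). It reasoned that the link from N6 to the carbonyl carbon could loosen by pushing density toward O1 and along the chain from C4. The forecaster therefore expected the break to come before the closure, and it pictured a ring-opened region between the two events, so that the path would run in two stages. The forecaster judged that the step would be strongly uphill, and it inferred that the transition state should lie late. For the height, the forecaster argued that the lost amide bond, the lost ring delocalisation and the new small ring would all add their cost.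

Before we walk the path we fix our conventions: barriers are counted from the minimum at the reactant end of the path; unless something else is named they are given in electronic energy, in the gas phase, at B3LYP-D3(BJ)/def2-SVP. On the electronic bookkeeping, the charges are IAO charges and the bond orders are of Wiberg's kind, in the IAO basis.

We start on the reactant side and look at the two bonds to N6. The calculation gives a point where at 26% of the stretch of the path in which the bonds change the electronic energy at B3LYP-D3(BJ)/def2-SVP in the gas phase is 86.3 kcal/mol above the minimum at the reactant end of the path, with N6-C3 at 2.05 Å (bond order 0.26), N6-C9 at 1.61 Å (0.73).

Next we ask where the top is. According to the calculation, the transition state comes at 42% of the stretch of the path in which the bonds change. On the position: the blind forecast that the transition state would be late does not hold: judged by how far the bond changes have come, the transition state is central.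

How high is that top? The calculation gives an 89.3 kcal/mol barrier in electronic energy above the minimum at the reactant end of the path at B3LYP-D3(BJ)/def2-SVP in the gas phase. A single-point check on the same geometries gives an 86.0 kcal/mol barrier in electronic energy above the minimum at the reactant end of the path at ωB97M-V/def2-TZVP//B3LYP-D3(BJ)/def2-SVP in the gas phase. On the height: the blind forecast of 68.0 kcal/mol for the barrier in electronic energy above the minimum at the reactant end of the path at B3LYP-D3(BJ)/def2-SVP in the gas phase came out 21.3 kcal/mol too low.

We step past the top and look again at the same two bonds to N6, now with the two distances side by side. In the calculation, at 50% of the stretch of the path in which the bonds change the electronic energy at B3LYP-D3(BJ)/def2-SVP in the gas phase is 88.8 kcal/mol above the minimum at the reactant end of the path, with N6-C3 at 1.73 Å (bond order 0.64), N6-C9 at 1.79 Å (0.51).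

How do the two bond changes sit along the path? The calculation puts it like this: N6-C3 reaches half of its change at 37% of the stretch of the path in which the bonds change, and N6-C9 reaches half of its change at 49% of that stretch. On the sequence: the blind forecast that N6-C9 would change before N6-C3 along the path has the numbers leaning against it: they put N6-C3 ahead, though not by enough on every measure for a firm call.

What remains is the profile as a whole, from the six-membered ring to the four-membered one. On the shape: the forecast that the path would run in two stages does not hold: the path has a single stage.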